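The forecaster thought at once of a double hydrogen transfer in a six-membered ring. The two reactants are `C=C` and `C#CO`, and the labelled reaction is `[CH2:5]=[CH2:2].O[C:4]#[CH:8]>>[CH:5]#[CH:2].O[CH:4]=[CH2:8]`. Reading the drawn structures, two hydrogens change hands between the reactant picture and the product picture. C2-H2 breaks and C5-H5 breaks on the two-carbon alkene. H2-C4 forms at the carbon that bears the hydroxy group, and H5-C8 forms at the terminal carbon of the alkyne. The products are `C#C` and `C=CO`.

The forecaster reasoned that a transfer of this kind should carry a high barrier because two strong carbon-hydrogen bonds would have to be loosened at once. It reasoned that the hydroxy group should make the reaction release energy, and that this should bring the barrier down somewhat. The forecaster argued that the oxygen lone pair would push electron density toward C8 and leave C4 the poorer carbon. It expected H5 to take on some protic character, so that H5-C8 should be the tighter of the two new contacts at the transition state. The forecaster pictured H2-C4 as the longer of the two new contacts. On the position of the transition state, the forecaster judged that all four bonds to hydrogen would be partly made or partly broken, so it guessed a central one.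

Now the geometry of the saddle point. The calculation gives lengths of 1.36 Å for H2-C4 and 1.40 Å for H5-C8 and 1.34 Å for C2-H2 and 1.33 Å for C5-H5 at the transition state. Of the two new contacts, H2-C4 at the transition state, 1.36 Å, is shorter than H5-C8, 1.40 Å. Of the two old ones, C2-H2 at the transition state, 1.34 Å, and C5-H5, 1.33 Å, are about the same.

How far has each bond come? A word on definitions: the charges are IAO charges and the bond orders are of Wiberg's kind, in the IAO basis, at B3LYP-D3(BJ)/def2-SVP on the data set's geometries. For the forming pair the calculation finds that the bond order of H2-C4 at the transition state, 0.44, and that of H5-C8, 0.42, are about the same. For the breaking pair it finds that the bond order of C2-H2 at the transition state, 0.49, and that of C5-H5, 0.51, are about the same. The calculation also finds that the four forming and breaking bonds have made 47% of their change in bond order on average at the transition state, and H2-C4, H5-C8, C2-H2 and C5-H5 are about equally far along at the transition state. The same analysis gives a synchronicity of 0.98 at the transition state. The two carbon-carbon bonds in the ring show a bond order of 2.32 for C2-C5 at the transition state and a bond order of 2.21 for C4-C8. On the alkyne carbons the calculation puts -0.36 e on C8 and 0.11 e on C4. The two hydrogens carry 0.13 e on H2 and 0.14 e on H5.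

Then the energies, with their convention: unless something else is named, an energy here is an electronic energy at B3LYP-D3/TZVP in the gas phase, and a barrier is counted from the separate reactants, each as the data set optimised it on its own. The energies are the RGD1 data set's own, at B3LYP-D3/TZVP; the set assigned the saddle point to this reaction with a trained classifier and reports no path followed from it at a DFT level; bond orders and charges are ours, at B3LYP-D3(BJ)/def2-SVP on the data set's geometries. For the forward step the calculation gives a 53.6 kcal/mol barrier in electronic energy at B3LYP-D3/TZVP in the gas phase (above the separate reactants, each as the data set optimised it on its own). Between the two sides it gives a reaction energy of -7.7 kcal/mol in electronic energy at B3LYP-D3/TZVP in the gas phase (between the molecules of the two sides, each as the data set optimised it on its own). For the way back it gives a reverse barrier of 61.4 kcal/mol in electronic energy at B3LYP-D3/TZVP in the gas phase (above the separate products, each as the data set optimised it on its own).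

That leaves the verdicts, item by item. On the height of the barrier: the blind forecast of 39.0 kcal/mol for the barrier in electronic energy at B3LYP-D3/TZVP in the gas phase (above the separate reactants, each as the data set optimised it on its own) came out 14.6 kcal/mol too low. On where the saddle point sits: the blind forecast that the transition state would be central holds: the saddle point is central. On the contact at the hydroxy-bearing carbon: the blind forecast of 1.55 Å for H2-C4 at the transition state came out 0.19 Å too long. On the contact at the terminal carbon: the forecast of 1.45 Å for H5-C8 came out 0.05 Å too long, which counts as a hit.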